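`C[C:7]1=[CH:8][C:5](=O)[C@@H:2]1c1ccncc1`

What has to be made and broken at C5-C2, C5-C8, C7-C2 and C8-C7 in `C[C:7]1=[CH:8][C:5](=O)[C@@H:2]1c1ccncc1>>C/[C:7]([CH:8]=[C:5]=O)=[CH:2]\c1ccncc1`?

The step drawn here, read from left to right, is an electrocyclic ring opening of a cyclobutenone to a vinylketene.

What is the molecule on the left? It is a cyclobutenone: a carbocycle of four ring atoms that holds a ketone and a carbon-carbon double bond. In the drawing, C7 carries the double bond to C8, C5 carries the carbonyl oxygen and stands between C8 and C2, and C2 is bonded to C7, which completes the ring.

What is the molecule on the right? It is an open chain, a vinylketene. C5 holds the oxygen by one double bond and C8 by another, C8 is joined by a single bond to C7, and C7 is doubly bonded to C2.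

Which bonds change? C5-C2 breaks. C5-C8 rises to a double bond, C7-C2 rises to a double bond, and C8-C7 drops to a single bond. Between atoms that stood apart in the reactant, the product has no new bond.

What sits at the reacting atoms? C7 bears a methyl group and C8 one hydrogen. C2 bears one hydrogen and a pyridine ring, joined through the carbon opposite the ring nitrogen. On the left, C2 is drawn as a stereocentre.

A reaction energy is the difference between the minima at the two ends of the path; one set of geometries, optimised at B3LYP-D3(BJ)/def2-SVP, serves both levels; electronic energies in the gas phase are used throughout.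

The reaction energy of this step is -1.8 kcal/mol at B3LYP-D3(BJ)/def2-SVP, -3.9 kcal/mol at B3LYP-D3(BJ)/def2-TZVP, a shift of -2.1 kcal/mol.

Within the class, over 127 counted steps, shifts run from -2.2 kcal/mol to -1.0 kcal/mol in eight cases of ten, with a median of -1.7 kcal/mol; among those counted, this step lies inside that span.

For a further step in this class, the reaction energy at B3LYP-D3(BJ)/def2-TZVP is estimated as the one at B3LYP-D3(BJ)/def2-SVP less 1.7 kcal/mol, allowing 0.7 kcal/mol, as far as that span reaches from the median; the margin tells how well the one level can stand in for the other in this class, not how accurate either is.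

For this step the rule yields -1.8 kcal/mol less 1.7 kcal/mol, that is -3.5 kcal/mol, where B3LYP-D3(BJ)/def2-TZVP gives -3.9 kcal/mol; the difference, 0.4 kcal/mol, is inside the margin; taken over unchanged, the value at B3LYP-D3(BJ)/def2-SVP would lie 2.1 kcal/mol from the one at B3LYP-D3(BJ)/def2-TZVP.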